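`[CH2:2]=[O+:4][O-:1].O=C1CCC[CH:6]=[C:8]1Cl>>O=C1CCC[C@H:6]2[O:1][O:4][CH2:2][C@@:8]12Cl`

`[CH2:2]=[O+:4][O-:1].C[C:8]1=[CH:6]CCCC1=O>>C[C@@:8]12C(=O)CCC[C@@H:6]1[O:1][O:4][CH2:2]2`

The pair shown is made of two reactions of a single class: from left to right as drawn, a 1,3-dipolar cycloaddition of a carbonyl oxide to an alkene each time.

Shared by the chloro member and the methyl member: the left-hand side holds the same carbonyl oxide, with methylene carbon C2 double-bonded to O4, and O4 single-bonded to O1. O4 carries the formal plus charge, O1 the formal minus charge. Its partner on the left is a six-membered ring ketone with a ring double bond between C8 and C6, and C8 is bonded directly to the ketone carbon. Note for later: the right-hand side of each member is one molecule with two fused rings, the six-membered ketone ring and a new five-membered ring. That new ring runs C6, O1, O4, C2, C8. Two bonds form, C2-C8 and O1-C6. C2-O4 drops to a single bond, and C8-C6 drops to a single bond. The formal charges on O4 and O1 are gone on the right. The one changed group: a chlorine atom on C8 in the chloro member, a methyl group on C8 in the methyl member. So the group sits right on an atom whose bonds change, on both sides: an alkene carbon of the ring on the left, a ring-fusion carbon on the right.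

Only the medium changes; the reaction energies stay electronic and at B3LYP-D3(BJ)/def2-SVP; a difference of 1.0 kcal/mol or less is too close to call; above that, the lower reaction energy is the more negative or less positive one; the four numbers rest on the structures optimised in the gas phase; either member's reaction energy is a difference between the separate, relaxed molecules of the two sides: right-hand side less left-hand side.

In the gas phase, -64.7 kcal/mol is computed as the reaction energy of the chloro member, -61.8 kcal/mol as that of the methyl member: a difference of 2.9 kcal/mol, and the chloro member lies lower.

Taken in a conductor-like polarizable continuum model of toluene, the reaction energy is -61.0 kcal/mol in the chloro member's case and -59.5 kcal/mol in the methyl member's; the chloro member's reaction energy is the lower of the two, by 1.5 kcal/mol.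

Subtracting the chloro member's reaction energy from the methyl member's gives the energy of a formal exchange: the methyl member's reaction forwards, the chloro member's backwards.

Between the gas phase and the conductor-like model of toluene the shifts in reaction energy are +3.7 kcal/mol for the chloro member, +2.3 kcal/mol for the methyl member; the difference was +2.9 kcal/mol and becomes +1.5 kcal/mol: a change of 1.4 kcal/mol.

For 196 pairs from 175 reactions of the class, one reaction energy shifts by 2.3 kcal/mol and a pair's difference by 0.3 kcal/mol (median sizes); in eight pairs out of ten the difference changes by 0.6 kcal/mol at most; for the 136 pairs that can be ranked in the gas phase, the ranking in the conductor-like model of toluene is the same in 130, reversed in none and too close to call in 6; this pair is part of that count.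

In the case of one more pair from this class, carry the difference in the gas phase over unchanged; eight times out of ten the difference in the conductor-like model of toluene lies within 0.6 kcal/mol of that; the lower member stays the lower in 130 of 136 pairs that can be ranked; for a single reaction energy the median shift is 2.3 kcal/mol, two times the difference's 0.3 kcal/mol or more; the accuracy of the continuum model is not what these counts test.

This pair: a change of 1.4 kcal/mol in the difference, outside the 0.6 kcal/mol that covers eight pairs in ten; the chloro member stays the lower member, in the gas phase and in the conductor-like model of toluene.

How often such an estimate holds was counted on some computed cases of the class; for further cases it may hold less often.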